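Seeing `C[C:5]([CH3:1])=[CH:4]/[C:6](C)=[N:3]/c1ccc(Br)cc1>>C[C:5](=[CH2:1])/[CH:4]=[C:6](/C)[NH:3]c1ccc(Br)cc1`, the forecaster thought of a hydrogen moving across a conjugated chain.

As drawn, from left to right, this step is a [1,5] sigmatropic shift of hydrogen from a methyl group, cis to the imine carbon and facing the lone pair of nitrogen, to the nitrogen of a 1-azadiene, giving a dienamine.

Let us read the drawing slowly, atom by atom, as anyone at this board can. C1 is a methyl carbon on C5, and C5 carries a second methyl group. C5 is joined by a double bond to C4, and C4 bears one hydrogen. C4 is joined by a single bond to C6, which carries a methyl group of its own. C6 is joined by a double bond to N3, and N3 bears the bromophenyl ring. On the right of the arrow, the former H1 is bonded to N3. So the bond H1-C1 breaks and the bond H1-N3 forms. Along the chain, C1-C5 rises to a double bond and C5-C4 drops to a single bond. Likewise, C4-C6 rises to a double bond and C6-N3 drops to a single bond.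

What did the forecaster make of this? The forecaster reasoned that the hydrogen would have to bridge two atoms at opposite ends of a chain, and that this would cost energy. The forecaster argued that nitrogen would help at the receiving end. Its lone pair and its electronegativity should make it a good acceptor for a proton-like hydrogen. The forecaster expected the dienamine to be close in energy to the reactant, because the nitrogen lone pair would spread into the diene and into the bromophenyl ring. The forecaster concluded that the barrier would be somewhat below that of an all-carbon shift.

Then came the shape of the saddle point. The forecaster pictured a nearly symmetric transition state, with the hydrogen roughly midway between C1 and N3. It reasoned that a carbon-hydrogen bond was slightly longer than a nitrogen-hydrogen bond and that the step was close to thermoneutral. It expected the breaking bond to be the longer of the two at the transition state. The forecaster judged that the transition state would be central along the path.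

Now we turn to the calculation and take the energies to begin with. Let us agree on one convention for the board: unless the sentence names something else, read every energy as electronic energy at ωB97M-V/def2-TZVP on geometries from B3LYP-D3(BJ)/def2-SVP in the gas phase and every barrier as measured from the minimum at the reactant end of the path. For the step as a whole we write down a reaction energy of 5.2 kcal/mol at ωB97M-V/def2-TZVP//B3LYP-D3(BJ)/def2-SVP in the gas phase, in electronic energy, between the minima at the two ends of the path. At this level, the dienamine lies further above the reactant than the forecaster expected.

How high is the pass that H1 has to cross? The calculation gives a 29.1 kcal/mol barrier at ωB97M-V/def2-TZVP//B3LYP-D3(BJ)/def2-SVP in the gas phase, in electronic energy, above the minimum at the reactant end of the path. The blind forecast of 30.0 kcal/mol for the barrier in electronic energy above the minimum at the reactant end of the path at ωB97M-V/def2-TZVP//B3LYP-D3(BJ)/def2-SVP in the gas phase came out 0.9 kcal/mol too high, which counts as a hit.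

Let us leave the energies there and look at the geometry, taking the carbon side of the moving hydrogen to begin with. The optimised reactant has H1-C1 measuring 1.10 Å at the reactant end of the path. The computed saddle point has H1-C1 measuring 1.39 Å at the transition state. The forecast of 1.38 Å for H1-C1 came out 0.01 Å too short, which counts as a hit.

Now we walk over to the nitrogen side. The same optimised structure has H1-N3 measuring 1.31 Å. The forecast of 1.32 Å for H1-N3 came out 0.01 Å too long, which counts as a hit. To close this side of the board, the dienamine has H1-N3 measuring 1.02 Å at the product end of the path.

Distances are one way of looking at the saddle point, and we have two others to put up beside them. Here is the convention for both: the bond orders are of Wiberg's kind, in the IAO basis and the charges are IAO charges, at B3LYP-D3(BJ)/def2-SVP.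

We take the charges on the three atoms at the centre of the shift, one atom at a time. For the moving hydrogen we set a charge of 0.16 e on H1 at the reactant end of the path beside a charge of 0.22 e on H1 at the transition state. For the carbon it leaves we set a charge of -0.39 e on C1 at the reactant end of the path beside a charge of -0.47 e on C1 at the transition state. For the nitrogen it reaches we set a charge of -0.29 e on N3 at the reactant end of the path beside a charge of -0.26 e on N3 at the transition state.

What do the bonds themselves look like at the top of the pass? The two bonds to the moving hydrogen stand at H1-N3 with a bond order of 0.44 and H1-C1 with a bond order of 0.45. On the chain, the two bonds drawn single in the reactant show C1-C5 with a bond order of 1.32 and C4-C6 with a bond order of 1.32. The two drawn double there show C5-C4 with a bond order of 1.45 and C6-N3 with a bond order of 1.46.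

How far has each bond to H1 come by this point? H1-N3 has covered 50% of the way to its product bond order, and H1-C1 has covered 53% of the way to its product bond order. The two forming and breaking bonds have made 52% of their change in bond order on average, with a synchronicity of 0.97 at the transition state. H1-C1 and H1-N3 are about equally far along at the transition state. As for the profile between the two minima, the path runs in one stage.

That leaves the look of the saddle point on the path: the blind forecast that the transition state would be central holds: the transition state is central.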